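What barrier does this step have, and what do I allow for on a next step of its class?

Let us begin with the drawing, `c1cc([C:4]2=[CH:5][CH2:6][CH2:1]2)ccn1>>c1cc([C:4]([CH:5]=[CH2:6])=[CH2:1])ccn1`, and with what sits on the reacting atoms. C4 carries a pyridine ring, joined through the ring carbon opposite the ring nitrogen. C5, its partner in the double bond, carries one hydrogen. C1 and C6 are methylene groups, each with two hydrogens.

The step drawn here, read from left to right, is an electrocyclic ring opening of a cyclobutene.

Take the reactant on its own, `[CH:5]1=[C:4](c2ccncc2)[CH2:1][CH2:6]1`. It is a ring of four carbons with one double bond, and the pyridine ring stands on one carbon of that double bond as a substituent. Going round the ring, C4 is double-bonded to C5, C5 is joined to C6, C6 is joined to C1, and C1 is joined back to C4. The atoms of the pyridine ring carry no labels, and none of its bonds is among those that change.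

Now the changes. C1-C6, the single bond between the two methylene carbons, breaks. C1-C4 rises to a double bond. C5-C6 rises to a double bond. C4-C5 drops to a single bond. Every other change in the step is one of order on a bond already present, and no hydrogen moves from its carbon.

What is new in the product, `[CH2:6]=[CH:5][C:4](=[CH2:1])c1ccncc1`, is an open chain with two carbon-carbon double bonds linked through C4-C5: C1 and C6 are now terminal methylene groups, and C4 bears the pyridine ring between them.

On geometries from B3LYP-D3(BJ)/def2-SVP throughout: electronic energies in the gas phase, with barriers from the reactant at its lowest located minimum. This step's barrier reads 35.5 kcal/mol at B3LYP-D3(BJ)/def2-SVP and 33.2 kcal/mol at B3LYP-D3(BJ)/def2-TZVP, a move by -2.3 kcal/mol. Eight of ten of the 208 steps of its class computed alike show a move between -2.4 kcal/mol and -1.6 kcal/mol, with a median of -2.1 kcal/mol: this step lies inside that span. What to allow for on a next step of this class computed alike: 0.5 kcal/mol around the barrier at B3LYP-D3(BJ)/def2-SVP with the class's median added, as in eight of ten or more of these steps. On this step itself 35.5 kcal/mol with the median added gives 33.4 kcal/mol, 0.2 kcal/mol from the 33.2 kcal/mol at B3LYP-D3(BJ)/def2-TZVP: within that allowance.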